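Which frontier orbitals face each other in `Clc1ccc([N:1]=[N+:8]=[N-:4])cc1.C1COC([C:5]#[N:6])O1>>Clc1ccc(-[n:1]2[n:8][n:4][n:6][c:5]2C2OCCO2)cc1`? Partner A is `[N-:4]=[N+:8]=[N:1]c1ccc(Cl)cc1`, which bears N1, N4 and N8, and partner B is `[N:6]#[C:5]C1OCCO1`, which bears C5 and N6. For partner A the calculation places the HOMO of partner A at -6.4 eV at B3LYP-D3(BJ)/def2-SVP and the LUMO of partner A at -1.3 eV at B3LYP-D3(BJ)/def2-SVP. Partner B has the HOMO of partner B at -8.1 eV at B3LYP-D3(BJ)/def2-SVP and the LUMO of partner B at 0.2 eV at B3LYP-D3(BJ)/def2-SVP. Which pairing of a filled orbital with an empty one lies closer? The gap from the HOMO of partner B to the LUMO of partner A at B3LYP-D3(BJ)/def2-SVP, 6.8 eV, is larger than the gap from the HOMO of partner A to the LUMO of partner B at B3LYP-D3(BJ)/def2-SVP, 6.5 eV.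

As drawn, from left to right, this step is a 1,3-dipolar cycloaddition of an organic azide to a cyano group.

What must happen to the drawn structures? The product has a new five-membered ring of four nitrogens and one carbon. Two new bonds close that ring: N1-C5 and N4-N6. What stands beside the reacting atoms? N1 sits on the benzene ring that carries chlorine. Partner B carries a five-membered ring with two oxygens. Its cyano carbon, C5, is joined to the ring carbon between those oxygens.

How long are the new bonds at the saddle point? The optimised structure has N1-C5 at 1.93 Å and N4-N6 at 2.08 Å at the transition state, along with a single imaginary frequency of 423i cm-1. At the other end stand an N1-C5 distance of 1.36 Å at the product end of the path and an N4-N6 distance of 1.35 Å.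

How far has each bond come? Distances alone leave that open, and a measure is needed: bond orders are Wiberg bond orders in the IAO basis and charges are IAO charges, at B3LYP-D3(BJ)/def2-SVP. The saddle point carries a bond order of 0.41 for N1-C5 at the transition state and a bond order of 0.37 for N4-N6. N1-C5 has covered 33% of the way to its product bond order, and N4-N6 has covered 28% of the way to its product bond order. Does either bond stand apart from the other? N1-C5 and N4-N6 are about equally far along at the transition state. The old links count too, with a bond order of 2.13 for N8-N4 at the transition state and a bond order of 2.46 for C5-N6.

Where between the two ends does this point lie? The two forming bonds have made 30% of their change in bond order on average, and the saddle point is early. How many stages does the path have? The path has a single stage.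

Does charge pass between the partners? Partner A has given up 0.05 e of charge at the transition state, and partner B has taken up 0.05 e of charge at the transition state.

What does bending each partner into shape cost? Energies now enter, and a convention comes with them: energies are given in free energy (low modes after Grimme, 1 atm) at ωB97M-V/def2-TZVP//B3LYP-D3(BJ)/def2-SVP in the gas phase and a barrier is counted from the complex of the two partners, unless something else is named. The electronic distortion energy of partner B at B3LYP-D3(BJ)/def2-SVP in the gas phase, 8.8 kcal/mol, is smaller than that of partner A, 24.1 kcal/mol. The 24.1 kcal/mol of electronic energy to distort partner A, the 8.8 kcal/mol of electronic energy to distort partner B and the electronic interaction energy of -16.1 kcal/mol between them add up to the barrier of 16.8 kcal/mol in electronic energy above the separated molecules at B3LYP-D3(BJ)/def2-SVP in the gas phase.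

How high is the climb from the complex? The calculation arrives at a barrier of 29.2 kcal/mol in free energy (low modes after Grimme, 1 atm) above the complex of the two partners at ωB97M-V/def2-TZVP//B3LYP-D3(BJ)/def2-SVP in the gas phase. And where does the step end? The path closes with a reaction energy of -23.0 kcal/mol in free energy (low modes after Grimme, 1 atm) between the minima at the two ends of the path at ωB97M-V/def2-TZVP//B3LYP-D3(BJ)/def2-SVP in the gas phase.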